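Notes to self on an azide plus alkene ring closure. What the forecaster could see: the two drawn molecules, the product, the bonds that change, the level and the medium. What it could not see: any number from the calculation.

The structures come before anything else. Partner A is `CC[N:8]=[N+:7]=[N-:2]`, which bears N2, N7 and N8, and partner B is `[CH2:5]=[C:3](C)CC`, which bears C3 and C5. The whole change is `CC[N:8]=[N+:7]=[N-:2].CC[C:3](C)=[CH2:5]>>CC[N:8]1[N:7]=[N:2][C@@:3](C)(CC)[CH2:5]1`. In partner A, N8 carries the ethyl group, N7 is the middle nitrogen with the formal positive charge, and N2 is the end nitrogen with the formal negative charge. In partner B, C3 carries a methyl and an ethyl group, and C5 is the methylene end. Two bonds form: N8-C5 closes between the substituted nitrogen and the methylene end, and N2-C3 closes between the end nitrogen and the carbon with the two alkyl groups. The product `CCN1C[C@](C)(CC)N=N1` is a ring of five atoms as drawn.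

Now the forecast, kept brief. The forecaster reasoned that the two alkyl groups on C3 would help N2-C3 electronically, but that the same groups and the ethyl on N8 would make that approach harder. It therefore expected N2-C3 to be the longer of the two new bonds at the saddle point, with N8-C5 the shorter. For the barrier, the forecaster argued that neither partner has an electronic bias and that the azide should have to bend away from its linear shape. It also expected the loss of translational and rotational freedom to add to a free-energy barrier. The alkyl groups on C3 should, in the forecaster's view, push the value up somewhat beyond that of a monosubstituted alkene. On the position of the saddle point, the forecaster thought that the forming bonds would still be long against their final lengths, and it judged the point to be central given the bending that the azide should need.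

On to the geometry of the optimised saddle point, where the reacting atoms form a ring of five atoms and the path has a single stage. The bond at the methylene end comes out with N8-C5 at 2.16 Å at the transition state, against N8-C5 at 1.46 Å at the product end of the path. The blind forecast of 2.10 Å for N8-C5 at the transition state is 0.06 Å shorter than the calculated value and counts as a hit. The other new bond shows N2-C3 at 2.18 Å, against N2-C3 at 1.50 Å at the product end of the path. For this length, the blind forecast of 2.30 Å for N2-C3 at the transition state is 0.12 Å longer than the calculated value and counts as a hit.

Next, what it costs to get there. A convention to fix for these notes: energies are given in free energy (low modes after Grimme, 1 atm) at ωB97M-V/def2-TZVP//B3LYP-D3(BJ)/def2-SVP in the gas phase, unless something else is named, and a barrier is counted from the separated molecules. Splitting the electronic barrier into parts, the 21.6 kcal/mol of electronic energy to distort partner A, the 8.0 kcal/mol of electronic energy to distort partner B and the electronic interaction energy of -14.3 kcal/mol between them add up to the barrier of 15.3 kcal/mol in electronic energy above the separated molecules at B3LYP-D3(BJ)/def2-SVP in the gas phase. Then the free energy, where the calculation finds a 35.5 kcal/mol barrier in free energy (low modes after Grimme, 1 atm) above the separated molecules at ωB97M-V/def2-TZVP//B3LYP-D3(BJ)/def2-SVP in the gas phase. The blind forecast of 33.0 kcal/mol for the barrier in free energy (low modes after Grimme, 1 atm) above the separated molecules at ωB97M-V/def2-TZVP//B3LYP-D3(BJ)/def2-SVP in the gas phase lies 2.5 kcal/mol under the calculated value. The far side of the path lies at a reaction energy in free energy (low modes after Grimme, 1 atm) between the separate, relaxed molecules of the two sides at ωB97M-V/def2-TZVP//B3LYP-D3(BJ)/def2-SVP in the gas phase that comes to -14.1 kcal/mol.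

Finally, how far along the saddle point sits. Another convention: the charges are IAO charges and the bond orders are of Wiberg's kind, in the IAO basis, at B3LYP-D3(BJ)/def2-SVP. In these terms N8-C5 has made 34% of its change in bond order at the transition state, and N2-C3 has made 34% of its change in bond order. As for where that puts the saddle point on the path, the blind forecast that the transition state would be central does not hold: the transition state is early.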